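`O=[S@@:8](c1ccccc1)[O:7][CH2:5][C:3]#[C:9]c1ccccc1`

C9-S8 has to be made and C5-O7 has to be broken, and the drawing says where: `O=[S@@:8](c1ccccc1)[O:7][CH2:5][C:3]#[C:9]c1ccccc1>>O=[S@@:8](c1ccccc1)(=[O:7])[C:9](c1ccccc1)=[C:3]=[CH2:5]`. The step drawn here, read from left to right, is a [2,3] rearrangement of a propargyl sulfinate to an allenyl sulfone.

What else does a sceptic have to check in the drawing? In the reactant, S8 carries a phenyl group, an oxo oxygen and O7. O7 is bonded to the methylene carbon C5, C5 is bonded to C3, and C3 is triple-bonded to C9, which bears the second phenyl group. In the product, S8 is bonded to C9. O7-S8 rises to a double bond, and C3-C5 rises to a double bond. C9-C3, drawn triple in the reactant, is drawn double in the product. At the saddle point the reacting atoms form a ring of five atoms.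

That saddle point and the minima on both sides were optimised at B3LYP-D3(BJ)/def2-SVP, and every other level here is a single point on those geometries. Two things have to be known. How far does the barrier differ from level to level? And what reaction energy does each level give? The level here is B3LYP-D3(BJ)/def2-SVP in the gas phase and the kind of energy electronic energy, save where another is named; a barrier is measured from the minimum at the reactant end of the path.

One functional with two basis sets comes next. In electronic energy in the gas phase, the change from B3LYP-D3(BJ)/def2-SVP to M06-2X/6-31G(d)//B3LYP-D3(BJ)/def2-SVP raises the barrier, counted from the minimum at the reactant end of the path, by 2.3 kcal/mol. With the second basis set, in electronic energy in the gas phase, the change from B3LYP-D3(BJ)/def2-SVP to M06-2X/def2-TZVP//B3LYP-D3(BJ)/def2-SVP lowers the barrier, counted from the minimum at the reactant end of the path, by 1.5 kcal/mol.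

Then a further functional, again with two basis sets. In electronic energy in the gas phase, the change from B3LYP-D3(BJ)/def2-SVP to ωB97X-D/6-311+G(d,p)//B3LYP-D3(BJ)/def2-SVP raises the barrier, counted from the minimum at the reactant end of the path, by 1.6 kcal/mol. With its second basis set, in electronic energy in the gas phase, the change from B3LYP-D3(BJ)/def2-SVP to ωB97X-D/def2-TZVP//B3LYP-D3(BJ)/def2-SVP lowers the barrier, counted from the minimum at the reactant end of the path, by 4.4 kcal/mol.

Those are shifts, and a sceptic also asks for the barriers themselves. Keeping the structures of the saddle point and of the minima on both sides as B3LYP-D3(BJ)/def2-SVP gave them, the barrier in electronic energy above the minimum at the reactant end of the path in the gas phase is 30.9 kcal/mol at B3LYP-D3(BJ)/def2-SVP, 33.2 kcal/mol at M06-2X/6-31G(d), 29.4 kcal/mol at M06-2X/def2-TZVP, 32.5 kcal/mol at ωB97X-D/6-311+G(d,p) and 26.5 kcal/mol at ωB97X-D/def2-TZVP.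

Now the two ends of the path, in the same order of levels. The geometry's own level shows a -0.7 kcal/mol reaction energy between the minima at the two ends of the path, in electronic energy at B3LYP-D3(BJ)/def2-SVP in the gas phase. The next two levels show a -0.7 kcal/mol reaction energy between the minima at the two ends of the path, in electronic energy at M06-2X/6-31G(d)//B3LYP-D3(BJ)/def2-SVP in the gas phase and a -9.0 kcal/mol reaction energy between the minima at the two ends of the path, in electronic energy at M06-2X/def2-TZVP//B3LYP-D3(BJ)/def2-SVP in the gas phase. The remaining two show a -3.3 kcal/mol reaction energy between the minima at the two ends of the path, in electronic energy at ωB97X-D/6-311+G(d,p)//B3LYP-D3(BJ)/def2-SVP in the gas phase and a -13.9 kcal/mol reaction energy between the minima at the two ends of the path, in electronic energy at ωB97X-D/def2-TZVP//B3LYP-D3(BJ)/def2-SVP in the gas phase.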